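Read as drawn, the reaction of the phenyl member is `c1ccc([C:5]#[N+:7][CH2-:2])cc1.C[C:1]#[C:4]C(F)(F)F>>C[C:1]1=[C:4](C(F)(F)F)[CH2:2][N:7]=[C:5]1c1ccccc1`, and that of the ethyl member is `CC[C:5]#[N+:7][CH2-:2].C[C:1]#[C:4]C(F)(F)F>>CC[C:5]1=[N:7][CH2:2][C:4](C(F)(F)F)=[C:1]1C`. Both start from the same alkyne, `C[C:1]#[C:4]C(F)(F)F`, with a methyl group on C1 and a trifluoromethyl group on C4. The other partner has a methylene end at C2, joined through N7 to C5. C5 carries the one group that varies: a phenyl group in `[CH2-:2][N+:7]#[C:5]c1ccccc1` and an ethyl group in `[CH2-:2][N+:7]#[C:5]CC`. Two bonds form, C5-C1 and C2-C4. The varied group stands directly on an atom that gains a bond, and C1, the atom that bonds to C5, carries the methyl group.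

From these structures a forecaster expected the two groups to act differently on C5. The forecaster reasoned that an ethyl group would not conjugate with the pi system of the ylide. It reasoned that a phenyl group would conjugate with C5 and spread electron density into the ring. That stabilization should be partly lost when C5 bends on the way to the ring. The conjugated system should also resist this bending. A slight orbital gain with the alkyne was expected from phenyl, and that gain should compensate only in part. The forecaster concluded that the ethyl member would have the lower barrier and guessed a size for the gap.

Here the level is ωB97M-V/def2-TZVP//B3LYP-D3(BJ)/def2-SVP in the gas phase, energies are told in electronic energy and a barrier is measured from the complex of the two partners, save where something else is named. The blind forecast that the ethyl member would have the lower barrier holds: the barrier in electronic energy above the complex of the two partners at ωB97M-V/def2-TZVP//B3LYP-D3(BJ)/def2-SVP in the gas phase for the phenyl member, 10.3 kcal/mol, is higher than that for the ethyl member, 7.7 kcal/mol. On the size of the gap, the blind forecast of 1.5 kcal/mol for the gap by which the ethyl member would lie below the other, both barriers taken in electronic energy above the complex of the two partners at ωB97M-V/def2-TZVP//B3LYP-D3(BJ)/def2-SVP in the gas phase, came out 1.1 kcal/mol too small, which counts as a hit. In the calculation, the barrier in electronic energy above the complex of the two partners at ωB97M-V/def2-TZVP//B3LYP-D3(BJ)/def2-SVP in the gas phase of the phenyl member lies 2.6 kcal/mol above that of the ethyl member.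

For the two bonds that form, by bond order is meant the Wiberg bond order in the IAO basis, at B3LYP-D3(BJ)/def2-SVP. How far has C5-C1, the bond at the changed atom, come in each member, and how far C2-C4? C5-C1 and C2-C4 are about equally far along at the transition state of the ethyl member, and at the transition state of the phenyl member, C5-C1 and C2-C4 are about equally far along. On the place of the saddle point along the path, the transition state is early in both members. Set side by side, the two members are about the same in the mean share of their change in bond order that the two forming bonds have made, the share of its change in bond order that C5-C1 has made, the share of its change in bond order that C2-C4 has made and the synchronicity, all at the transition state.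

Where the step ends, the reaction energy in electronic energy between the minima at the two ends of the path at ωB97M-V/def2-TZVP//B3LYP-D3(BJ)/def2-SVP in the gas phase for the ethyl member, -95.9 kcal/mol, is lower than that for the phenyl member, -91.5 kcal/mol. One pair of barriers remains. The ethyl member has a barrier for the ethyl member of 6.5 kcal/mol in electronic energy above the complex of the two partners at B3LYP-D3(BJ)/def2-SVP in the gas phase, and the phenyl member has a barrier for the phenyl member of 10.0 kcal/mol in electronic energy above the complex of the two partners at B3LYP-D3(BJ)/def2-SVP in the gas phase.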